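A: The drawn structures come in one line: `[nH]1c(n([C@H]2C=C[C@](CO)([CH:7]=[CH2:3])S2)cc(C)c1=O)=O.C1([C:9]#[N+:6][O-:2])CCCCC1>>c1c(c([nH]c(n1[C@H]1C=C[C@](CO)([C@@H:7]2[O:2][N:6]=[C:9](C3CCCCC3)[CH2:3]2)S1)=O)=O)C`

B: What sits on the left?

A: The substrate is a five-membered ring holding one sulfur atom. One ring carbon bears a six-membered ring through nitrogen, and that ring has two carbonyl groups and a methyl group. Another ring carbon carries a hydroxymethyl group and a vinyl group, with C7 bonded to the ring and C3 as the terminal methylene. In the cyclohexyl nitrile oxide, C9 bears the cyclohexyl ring and is bonded to N6, and N6 is bonded to O2.

B: And on the right?

A: C3-C9 forms and C7-O2 forms. C3-C7 drops to a single bond, and C9-N6 drops from a triple to a double bond. The product has a new five-membered ring holding one nitrogen and one oxygen.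

A: As drawn, the step is a cycloaddition of a nitrile oxide to a terminal alkene.

B: What would someone reason from the structures?

A: The forecaster was given the drawings, the bonds that change, the method and what was asked, and no number. The forecaster reasoned that the alkene was essentially unactivated. It expected the nitrile oxide to be a reactive dipole because bending its linear unit should be cheap. The quaternary centre next to C7 should raise the barrier somewhat. Dispersion contact with the cyclohexyl ring should pull the other way in the gas phase.

B: And the two new bonds?

A: The forecaster expected C3-C9 to be the shorter one because the terminal carbon should be open and the dipole carbon should bear the main orbital interaction. It expected C7-O2 to be the longer one because the quaternary centre should hinder C7 and carbon-oxygen contacts should form later.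

B: Now the calculation. What stands behind it?

A: The source of geometries and energies is the neural network potential OrbMol v2. The potential stands in for ωB97M-V with def2-TZVPD. A small network trained on similar steps at the potential's target DFT level corrected both geometries and energies. Energies are gas-phase electronic energy, counted from the separated molecules.

B: How high does the barrier lie?

A: The calculation gives a 9.9 kcal/mol barrier. The blind guess of 11.0 kcal/mol for the barrier lies 1.1 kcal/mol over the calculated value. A single initial conformer underlies the barrier.

B: And the two sides of the step?

A: They differ by a -51.1 kcal/mol reaction energy, between the isolated, relaxed molecules of the two sides.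

B: What does the transition state look like in terms of bonding?

A: The charges and the Wiberg bond orders were computed with GFN2-xTB. Among the bonds of the two reactants, the transition state has a C3-C7 bond order of 1.69 in the transition structure, a C9-N6 bond order of 2.12 and an N6-O2 bond order of 1.36. The new bonds appear there with a C3-C9 bond order of 0.27 and a C7-O2 bond order of 0.19.

B: What are the new bonds like in the product?

A: The product structure has a C3-C9 separation of 1.51 Å at the path's end and C7-O2 measuring 1.44 Å at the end of the path.

B: And at the transition state, bond by bond?

A: The computed saddle point has C3-C9 of length 2.17 Å in the transition state. The forecast of 2.24 Å for C3-C9 is 0.07 Å longer than the calculated value.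

B: The carbon-oxygen contact?

A: That same structure has a C7-O2 length of 2.27 Å in the transition state. The guess of 2.42 Å for C7-O2 is 0.15 Å longer than the calculated value.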